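The bonds to be made and broken, read from `N#Cc1cccc([N+:1](=[CH2:2])[CH-:9]/[CH:10]=[CH:4]\[CH3:7])c1>>N#Cc1cccc([N:1]([CH3:2])/[CH:9]=[CH:10]\[CH:4]=[CH2:7])c1`, are H7-C2 and H7-C7. The step drawn here, read from left to right, is a [1,6] shift of hydrogen from a methyl group, cis to the dipole on the far carbon of the vinyl group, to the methylene end of a vinyl azomethine ylide, giving an N-methyl-1-aminodiene.

The reactant is neutral as a whole but carries two formal charges on adjacent atoms, the positive one on N1 and the negative one on C9. N1 also bears a phenyl ring with a cyano group in the meta position. At one end of the reacting chain stands C2, a methylene carbon doubly bonded to N1. At the other end stands C7, a methyl carbon, and H7 is one of its three hydrogens. The chain counts six atoms from C2 to C7, through N1, C9, C10 and C4. C9 holds a single hydrogen, and C9 and C7 stand cis across the C4-C10 double bond.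

On the product side the former H7 is bonded to C2, which has become a methyl carbon, and C7 is a terminal methylene carbon with two hydrogens. N1-C2 drops to a single bond, and C4-C10 drops to a single bond. C7-C4 rises to a double bond, and C10-C9 rises to a double bond. N1 and C4 stand cis across C10-C9. No atom of the product carries a formal charge.

The level is B3LYP-D3(BJ)/def2-SVP in the gas phase, for geometries and harmonic frequencies too; both reaction energies are taken between the reactant and the product, each at its lowest located minimum, the reactant side's energy being taken off the product side's; throughout this class one molecule becomes another. The electronic reaction energy of this step, -26.9 kcal/mol, becomes -25.5 kcal/mol with zero-point energy: the correction amounts to +1.4 kcal/mol. The correction is a change in zero-point energy, the energy that every vibration keeps even at absolute zero: no molecule is gained or lost here, so the correction reflects stiffer or softer vibrations, not more or fewer of them. Over 17,607 computed steps of every class in which one molecule becomes another (up to 26 non-hydrogen atoms), 0.0 kcal/mol is the median correction, and from -0.9 kcal/mol to +1.9 kcal/mol lie four in five; without a class to go by, the rule by the count of molecules gives the estimate: the electronic reaction energy itself, with a margin of 1.9 kcal/mol. Narrowed to this class (127 counted steps) the median correction is +1.0 kcal/mol and four in five fall between +0.6 kcal/mol and +1.6 kcal/mol; the step told here stands inside that range. To estimate the reaction energy with zero-point energy of a further step of this class, add 1.0 kcal/mol to its electronic reaction energy and allow a margin of 0.6 kcal/mol (how far that range reaches from its median: at least four in five of the counted steps stay within that margin); such a margin covers the correction alone and says nothing of how accurate either reaction energy is; this class's margin exceeds half of its median correction (0.6 kcal/mol against 1.0 kcal/mol): four in five counted steps are corrected the same way, by anything from +0.6 kcal/mol to +1.6 kcal/mol, so the class's rule gives the sign rather than the amount. On this step the rule by the count of molecules adds nothing: -26.9 kcal/mol against -25.5 kcal/mol computed, 1.4 kcal/mol apart, inside the count's margin of 1.9 kcal/mol. With the class known, -26.9 kcal/mol plus 1.0 kcal/mol comes to -25.9 kcal/mol, which leaves 0.4 kcal/mol to the computed -25.5 kcal/mol, inside the class's margin of 0.6 kcal/mol; on this step the class's rule is the closer of the two.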